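Notes to self on the ring closure of `C=C/C=[N+](\[CH2-])C` with `C#CC`, starting at the reactant end, where the two partners lie side by side and every bond is still as drawn.

With labels the ylide partner is `C=C/[CH:2]=[N+:7](/C)[CH2-:3]`. N7 carries the formal positive charge and a methyl group. On one side of N7 stands C2, which also bears the vinyl group. On the other side stands C3, the methylene end with the formal negative charge. The alkyne partner is `C[C:5]#[CH:9]`, where C5 bears the methyl group and C9 is the terminal carbon with one hydrogen.

The product is `C=C[C@H:2]1[N:7](C)[CH2:3][C:5](C)=[CH:9]1`. Reading the two sides against each other gives the bookkeeping. C2-C9 forms and C3-C5 forms, so two new bonds close a ring of five atoms made of C2, N7, C3, C5 and C9. The C2-N7 bond drops to a single bond. C9-C5, drawn triple in the alkyne, is drawn double in the product ring. The vinyl group on C2 and both methyl groups are carried along as they are.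

Questions to keep in view while walking the path. Where along the way does the transition state lie? How far has each of the two new bonds come there? How high is the top? Does the path have an intermediate stop?

Conventions, so I do not have to look them up again: the bond orders are of Wiberg's kind, in the IAO basis and the charges are IAO charges. For the energies, barriers are counted from the complex of the two partners; unless something else is named they are given in electronic energy, in the gas phase, at B3LYP-D3(BJ)/def2-SVP.

On the way up, the things to look at are the two carbon-carbon gaps between the partners and the energy that belongs to them. In the calculation, 24% into the stretch of the path in which the bonds change, the electronic energy at B3LYP-D3(BJ)/def2-SVP in the gas phase stands at 6.7 kcal/mol above the complex of the two partners; C2-C9 is 2.53 Å long (bond order 0.17), C3-C5 is 2.41 Å long (0.22).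

Where is the top from here? As computed, the transition state lies at 28% of the stretch of the path in which the bonds change. The reacting atoms form a ring of five atoms at that point. What about the position in terms of bonding? Judged by how far the bond changes have come, the transition state is early. How do the two new bonds stand relative to each other at the top? At the transition state, C3-C5 and C2-C9 are about equally far along.

Now the height. The path's own top corresponds to a barrier of 6.8 kcal/mol in electronic energy above the complex of the two partners at B3LYP-D3(BJ)/def2-SVP in the gas phase. A single-point check on the same geometries gives a barrier of 7.6 kcal/mol in electronic energy above the complex of the two partners at ωB97M-V/def2-TZVP//B3LYP-D3(BJ)/def2-SVP in the gas phase.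

Is there a stop on the far side of the top? According to the computed path, the path has a single stage.

For each new bond there is also a marker of its midpoint, worth writing down next to the above. For one of them, C3-C5 is half changed at 45% of the stretch of the path in which the bonds change. For the other, C2-C9 is half changed at 52% of that stretch.

Beyond the top, look again at the same two distances, now as bonds of the ring being made, and at where the energy stands against the starting complex. On the product side, 77% into the stretch of the path in which the bonds change, the electronic energy at B3LYP-D3(BJ)/def2-SVP in the gas phase stands at 33.7 kcal/mol below the complex of the two partners; C2-C9 is 1.96 Å long (bond order 0.76), C3-C5 is 1.70 Å long (0.89).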